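The bonds that have to be made and broken in this step are read off the atom labels of its reaction, `CC(C)[C:3](=O)[NH:6][CH3:1]>>[NH:6]=[CH2:1].CC(C)[CH:3]=O`. What is called its class here: steps of two public data sets, computed anew, whose bonds form, break and change in order between the same elements and in the same pattern as this one's. The step breaks two bonds, C1-H1 and N6-C3, and forms one, C3-H1, while C1-N6 is the bond that changes its order. The reactant `CC(C)[C:3](=O)[NH:6][CH3:1]` is a secondary amide, and each of the reacting atoms can be placed in it as drawn. C3 is the carbonyl carbon: it bears a double-bonded oxygen, an isopropyl group and N6. N6 is the amide nitrogen: it is bonded to C3 and to C1 and bears one hydrogen. C1 is a methyl carbon: it is bonded to N6 and bears three hydrogens, of which H1 is the one that moves. The oxygen has no label, and no bond to it stands among the changes; the same goes for the isopropyl group. There is a single reactant molecule, and it comes apart into two, with no atom gained or lost. At the saddle point the reacting atoms form a ring of four atoms, running from C1 to N6, from N6 to C3, from C3 to H1 and from H1 back to C1. One product is the aldehyde `CC(C)[CH:3]=O`, in which C3-H1 is the new bond and the former H1 stands on C3 where N6 stood. The other is the imine `[NH:6]=[CH2:1]`, in which C1-N6 rises to a double bond, with two hydrogens left on C1 and one on N6. On geometries from B3LYP-D3(BJ)/def2-SVP throughout: electronic energies in the gas phase, with barriers from the minimum at the reactant end of the path. This step's barrier is 94.0 kcal/mol at M06-2X/def2-TZVP and 93.2 kcal/mol at ωB97M-V/def2-TZVP: it moves by -0.8 kcal/mol. Of its class 86 steps are computed alike: for them that move has a median of -1.1 kcal/mol, and eight of ten lie between -2.0 kcal/mol and -0.3 kcal/mol: this step lies inside that span. For a next step of this class computed alike: add the class's median to the barrier at M06-2X/def2-TZVP and allow for 0.9 kcal/mol: in eight of ten or more of these steps the sum lay that near the barrier at ωB97M-V/def2-TZVP. For this step too the sum came within the allowance: 92.9 kcal/mol, 0.3 kcal/mol from its barrier at ωB97M-V/def2-TZVP; with nothing added the two barriers lie 0.8 kcal/mol apart; this step is one of the 86 steps counted.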